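The question: in the step `c1n(c([C:9](=[CH2:8])N(Cc2ccccc2)C)cc1)C.C1CCC[CH:3]C1>>c1(CN([C:9]([CH2:8][CH:3]2CCCCC2)c2cccn2C)C)ccccc1`, which bonds change, what does the transition state look like, and what is the barrier?

On the substrate, C9 carries a nitrogen with a methyl and a benzyl group. C9 also carries a pyrrole ring, methylated on its own nitrogen and joined through the ring carbon next to that nitrogen. The other carbon of the double bond, C8, is a methylene end with two hydrogens. The cyclohexyl radical is a six-membered ring. Its radical centre, C3, carries one hydrogen. In kind, the step is an attack of a carbon radical at the methylene carbon of a vinyl arene. C8-C3 forms as a new bond, and C8-C9 turns into a single bond. In the product as drawn, the radical centre is C9, which carries the nitrogen and the pyrrole ring.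

How far apart are C8 and C3 in the transition state, and how far has C8-C9 stretched there? The computed structure shows a C8-C3 distance of 2.28 Å at the transition state and a C8-C9 distance of 1.37 Å in the transition structure. The substrate itself has C8-C9 at 1.34 Å at the reactant end of the path. On the other side of the step, the calculation returns C8-C3 measuring 1.53 Å in the path's last minimum and a C8-C9 distance of 1.50 Å at the end of the path.

How large is the barrier, and where does the step finish? For these energies, numbers mean gas-phase electronic energy, measured from the separated molecules. Both energies and geometries rest on the neural network potential OrbMol v2. The step has a barrier that comes to 3.8 kcal/mol. Its balance is a reaction energy that comes to -30.5 kcal/mol between the isolated, relaxed molecules of the two sides. The path began from one starting conformer. The potential was trained to match ωB97M-V in def2-TZVPD. The energy of the separated reactants was raised by four tenths of a kcal/mol, to agree with DFT on like steps.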